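Read from the drawing, the case is `C[C:6](=[O:3])[C:10](c1ncco1)=[C:1]=[O:4].C[C:9](C(F)(F)F)=[O:7]>>C[C:6]1=[C:10](c2ncco2)[C:1](=[O:4])[O:7][C@@:9](C)(C(F)(F)F)[O:3]1`. In the ketene, C6 carries a methyl group and the carbonyl oxygen O3, and it is bonded to C10. C10 bears an oxazole ring and is bonded to the ketene carbon C1, which carries O4. In the ketone, C9 carries a methyl group, a trifluoromethyl group and the carbonyl oxygen O7. The step drawn here, read from left to right, is a [4+2] cycloaddition of an alpha-oxoketene with a carbonyl compound to a 1,3-dioxin-4-one. Two bonds form, O3-C9 and C1-O7. C6-C10 rises to a double bond. O3-C6 drops to a single bond, C10-C1 drops to a single bond and C9-O7 drops to a single bond. The product as drawn holds a six-membered ring.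

The forecaster reasoned that C1 was an exceptionally soft electrophile, which is probably mistaken, since such an acyl-type carbon is very reactive but usually counted as fairly hard. It reasoned that a ketene of this kind would react with polar double bonds at small distortion. The trifluoromethyl group should weaken the lone pair of O7, and that should keep the barrier above the values of more nucleophilic carbonyl partners. The forecaster judged that the reaction energy would profit from C6-C10 staying in conjugation with the oxazole. The electron-poor carbon C9 should give a slightly stronger acetal-type product than an ordinary ketone would. The reaction was expected to run downhill and to stay reversible.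

The level is ωB97M-V/def2-TZVP//B3LYP-D3(BJ)/def2-SVP in the gas phase and the energies are given in electronic energy, unless something else is named; a barrier is counted from the separated molecules. The calculation gives a barrier of 6.0 kcal/mol in electronic energy above the separated molecules at ωB97M-V/def2-TZVP//B3LYP-D3(BJ)/def2-SVP in the gas phase. The blind forecast of 12.0 kcal/mol for the barrier in electronic energy above the separated molecules at ωB97M-V/def2-TZVP//B3LYP-D3(BJ)/def2-SVP in the gas phase came out 6.0 kcal/mol too high.

The saddle point can be quoted in other kinds of energy. The first correction brings a barrier of 7.4 kcal/mol in electronic energy with zero-point energy above the separated molecules at ωB97M-V/def2-TZVP//B3LYP-D3(BJ)/def2-SVP in the gas phase. Thermal terms then lead to a barrier of 6.8 kcal/mol in enthalpy above the separated molecules at ωB97M-V/def2-TZVP//B3LYP-D3(BJ)/def2-SVP in the gas phase. The next rung of the ladder is a barrier of 21.1 kcal/mol in free energy (harmonic, 1 atm) above the separated molecules at ωB97M-V/def2-TZVP//B3LYP-D3(BJ)/def2-SVP in the gas phase. A separate treatment of the soft vibrations yields a barrier of 21.9 kcal/mol in free energy (low modes after Grimme, 1 atm) above the separated molecules at ωB97M-V/def2-TZVP//B3LYP-D3(BJ)/def2-SVP in the gas phase. The standard state of a free energy for dissolved species is the reference concentration at which each species is counted, taken on the molar scale in place of a gas pressure. The harmonic treatment on that scale yields a barrier of 19.2 kcal/mol in free energy (harmonic, 1 M) above the separated molecules at ωB97M-V/def2-TZVP//B3LYP-D3(BJ)/def2-SVP in the gas phase. The treatment of low modes on the same scale yields a barrier of 20.0 kcal/mol in free energy (low modes after Grimme, 1 M) above the separated molecules at ωB97M-V/def2-TZVP//B3LYP-D3(BJ)/def2-SVP in the gas phase.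

The step ends with a -22.1 kcal/mol reaction energy in electronic energy between the minima at the two ends of the path at ωB97M-V/def2-TZVP//B3LYP-D3(BJ)/def2-SVP in the gas phase. The same path shows a -21.7 kcal/mol reaction energy in electronic energy between the minima at the two ends of the path at B3LYP-D3(BJ)/def2-SVP in the gas phase. The two sides also have a -29.9 kcal/mol reaction energy in electronic energy between the separate, relaxed molecules of the two sides at ωB97M-V/def2-TZVP//B3LYP-D3(BJ)/def2-SVP in the gas phase. The blind forecast of -20.0 kcal/mol for the reaction energy in electronic energy between the separate, relaxed molecules of the two sides at ωB97M-V/def2-TZVP//B3LYP-D3(BJ)/def2-SVP in the gas phase came out 9.9 kcal/mol too high.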